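A: On both sides of this step the chain keeps its ether link and ends in the same fused lactam and oxazolidine rings, with their chlorophenyl group and the stereocentres untouched: `[CoH:4]<-1(<-[C-:3]#[O+])(<-[P:5](C)(C)C)(<-[C-]#[O+])<-[CH2:2]=[CH:1]1COC[C@@H]1CN2[C@](CCC2=O)(O1)c1ccc(cc1)Cl>>[Co:4](<-[P:5](C)(C)C)(<-[C-]#[O+])(<-[C-:3]#[O+])[CH2:2][CH2:1]COC[C@@H]1CN2C(CC[C@]2(c2ccc(Cl)cc2)O1)=O`.

B: Before we look at what moves, how do I read the bonds to the metal in that drawing?

A: An arrow marks a ligand atom that lends electrons to the metal, and arrows from neighbouring carbons stand together for one side-on hold.

B: Then what sits on the cobalt?

A: In the starting complex Co4 bears trimethylphosphine and two carbon monoxide ligands. Co4 also carries the hydride H4 and the terminal alkene, where C2 is the methylene and C1 bears the chain.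

B: What name does the change go by?

A: The drawing shows an insertion of an alkene into a cobalt-hydrogen bond that gives the linear alkyl.

B: Which atoms take part?

A: C1-H4 forms while Co4-H4 and Co4-C1 turn into an agostic contact. C2 ends up bonded to Co4 as the alkyl carbon, and C3 remains a carbonyl carbon on the metal.

B: The end structure shows the former H4 on C1 and nothing tying either atom to cobalt. What is missing there?

A: It is not drawn, but at the end H4 and C1 are still held by Co4, an agostic contact.

B: How are the reacting partners placed at the start?

A: The alkene starts lined up with the bond from Co4 to H4.

B: And the phosphine, with P5 as its donor atom?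

A: On Co4, P5 starts opposite H4, and at the end it still stands opposite H4.

B: Which spin state applies?

A: All three points were calculated with paired spins, as a singlet.

B: Which method stands behind the values?

A: Behind both geometries and energies stands OrbMol v2, a neural network potential; OrbMol v2 approximates ωB97M-V/def2-TZVPD, and a small network taught at that level on similar steps corrected both geometries and energies.

B: Were other ligand arrangements on the metal tried?

A: One arrangement of the ligands was computed.

B: And the ether, the lactam or the aryl chloride as reaction sites?

A: No other reactive group of the molecule was tried.

B: Where does this stand in the catalysis?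

A: This is a single step of the cycle, from a complex treated as formed.

B: Now the shape at the three points. What of the new bond?

A: C1-H4 is 1.63 Å at the top and 1.22 Å at the finish.

B: And the bonds from the metal to H4 and C1?

A: At the outset Co4-H4 is 1.47 Å, at the top 1.49 Å, at the finish 1.64 Å. Co4-C1 passes from 2.12 Å at the outset to 2.10 Å at the top and to 2.14 Å at the finish.

B: What does the carbon pair of the former alkene do?

A: C1-C2 comes to 1.41 Å at the top, against 1.38 Å at the outset and 1.48 Å at the finish. Co4-C2 moves from 2.06 Å at the top to 1.97 Å at the finish.

B: And the ligands that look on?

A: Co4-P5 measures 2.15 Å at the top, against 2.17 Å at the outset and 2.12 Å at the finish. At the outset Co4-C3 is 1.76 Å, at the top 1.77 Å, at the finish 1.81 Å.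

B: Then the energies. Where do we count from?

A: The measure is gas-phase electronic energy, from the first minimum.

B: From there the step meets an activation barrier of 1.3 kcal/mol.

A: The path was traced from a single starting conformer.

B: Where does it finish?

A: The end lies 2.0 kcal/mol below the start.

B: How firmly can we hold these values?

A: One barrier of the step, forward or back, is near the error of the method. Zero-point energy is left out of the electronic energies, and a hydrogen moves in this step. The drawing fixed which carbon ends on cobalt, and the calculation did not choose it.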